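The reactant `N#C[C@@H:3]1[C:6](=O)[CH:1]=[C:4]1C1OCCO1` is a four-membered ring ketone with one ring double bond. The carbonyl carbon C6 is bonded to C3, which carries the cyano group and one hydrogen, and to C1, which carries one hydrogen. C1 is joined by the ring double bond to C4, which carries the dioxolane ring and is also bonded to C3. With labels on the reacting atoms, the step is drawn as `N#C[C@@H:3]1[C:6](=O)[CH:1]=[C:4]1C1OCCO1>>N#C/[CH:3]=[C:4](/C1OCCO1)[CH:1]=[C:6]=O`. C6-C3 breaks, C4-C3 rises to a double bond, C6-C1 rises to a double bond and C1-C4 drops to a single bond. In the product `N#C/[CH:3]=[C:4](\[CH:1]=[C:6]=O)C1OCCO1`, C3 and C4 make up the alkene that carries the cyano group and the dioxolane ring, and C1, C6 and the oxygen make up the ketene group. As drawn, from left to right, this step is an electrocyclic ring opening of a cyclobutenone to a vinylketene.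

From these structures the forecaster expected the cyano group on C3 to support the transition state. It reasoned that this group should conjugate with the new C4-C3 double bond in the product. The forecaster judged that the dioxolane ring should have a minor effect on the barrier. The cyano group was thought to reduce the barrier of the parent ring opening. It should also tip the reaction energy to a negative value.

The first question is how high the step lies. Barriers are counted from the reactant at its lowest located minimum; unless something else is named they are given in electronic energy, in the gas phase, at ωB97M-V/def2-TZVP//B3LYP-D3(BJ)/def2-SVP. The calculation finds a 24.8 kcal/mol barrier in electronic energy above the reactant at its lowest located minimum at ωB97M-V/def2-TZVP//B3LYP-D3(BJ)/def2-SVP in the gas phase. The blind forecast of 26.0 kcal/mol for the barrier in electronic energy above the reactant at its lowest located minimum at ωB97M-V/def2-TZVP//B3LYP-D3(BJ)/def2-SVP in the gas phase lies 1.2 kcal/mol over the calculated value and counts as a hit.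

A second starting point is the minimum that the path itself reaches on the reactant side. From there the same saddle point carries a 24.4 kcal/mol barrier in electronic energy above the minimum at the reactant end of the path at ωB97M-V/def2-TZVP//B3LYP-D3(BJ)/def2-SVP in the gas phase.

The same geometries can also be taken to other levels. On the geometries optimised at B3LYP-D3(BJ)/def2-SVP, the saddle point's and those of the minima on both sides, the barrier in electronic energy above the reactant at its lowest located minimum in the gas phase comes to 21.7 kcal/mol at B3LYP-D3(BJ)/def2-SVP, 21.9 kcal/mol at B3LYP/6-31G(d), 19.7 kcal/mol at B3LYP-D3(BJ)/def2-TZVP and 24.8 kcal/mol at ωB97M-V/def2-TZVP. In electronic energy in the gas phase, the change from B3LYP-D3(BJ)/def2-SVP to B3LYP/6-31G(d)//B3LYP-D3(BJ)/def2-SVP moves the barrier, counted from the reactant at its lowest located minimum, by 0.2 kcal/mol, which counts as about the same. In electronic energy in the gas phase, the change from B3LYP-D3(BJ)/def2-SVP to B3LYP-D3(BJ)/def2-TZVP//B3LYP-D3(BJ)/def2-SVP lowers the barrier, counted from the reactant at its lowest located minimum, by 2.0 kcal/mol.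

The step ends in the ketene. It has a reaction energy of -7.6 kcal/mol in electronic energy between the minima at the two ends of the path at ωB97M-V/def2-TZVP//B3LYP-D3(BJ)/def2-SVP in the gas phase. It also has a reaction energy of -11.9 kcal/mol in electronic energy between the minima at the two ends of the path at B3LYP-D3(BJ)/def2-SVP in the gas phase. The calculation adds a reaction energy of -10.0 kcal/mol in electronic energy between the separate, relaxed molecules of the two sides at ωB97M-V/def2-TZVP//B3LYP-D3(BJ)/def2-SVP in the gas phase. The blind forecast of -3.0 kcal/mol for the reaction energy in electronic energy between the separate, relaxed molecules of the two sides at ωB97M-V/def2-TZVP//B3LYP-D3(BJ)/def2-SVP in the gas phase lies 7.0 kcal/mol over the calculated value.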